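Read the starting material `C=[C:7]=[C:1](O)[CH:4]=[O:8]` from its groups. C1 carries a hydroxyl group and sits between two unsaturated arms. One arm is the aldehyde, C4 with its oxygen O8. The other arm is the allene, whose central carbon C7 is joined to C1 and to a terminal methylene end. In the product `C=[C:7]1[O:8][CH:4]=[C:1]1O` the oxygen O8 is tied to C7, so a ring has closed, and the methylene end stays outside that ring as a double bond on C7.

The bookkeeping is short. C7-O8 forms. C1-C7 drops to a single bond, C1-C4 rises to a double bond, and C4-O8 drops to a single bond. At the saddle point the reacting atoms C1, C4, O8 and C7 form a ring of four atoms.

For somebody who wants to use such a number, the questions are practical ones. How high is the climb to this saddle point? How much does the answer move when the same structures are handed to another functional and another basis set? What does the dispersion term do to it?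

A word on the convention: barriers are counted from the minimum at the reactant end of the path; unless something else is named they are given in electronic energy, in the gas phase, at B3LYP-D3(BJ)/def2-SVP. The calculation gives a barrier of 41.4 kcal/mol in electronic energy above the minimum at the reactant end of the path at B3LYP-D3(BJ)/def2-SVP in the gas phase.

Now the other levels in turn. For the same functional with the dispersion term left off, the calculation gives a barrier of 41.5 kcal/mol in electronic energy above the minimum at the reactant end of the path at B3LYP/def2-SVP//B3LYP-D3(BJ)/def2-SVP in the gas phase. The next functional yields a barrier of 43.1 kcal/mol in electronic energy above the minimum at the reactant end of the path at M06-2X/def2-TZVP//B3LYP-D3(BJ)/def2-SVP in the gas phase. The third yields a barrier of 41.1 kcal/mol in electronic energy above the minimum at the reactant end of the path at ωB97M-V/def2-TZVP//B3LYP-D3(BJ)/def2-SVP in the gas phase.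

The reaction energies come next. At the geometry's own level the calculation gives a reaction energy of 15.0 kcal/mol in electronic energy between the minima at the two ends of the path at B3LYP-D3(BJ)/def2-SVP in the gas phase. Then come a reaction energy of 14.6 kcal/mol in electronic energy between the minima at the two ends of the path at B3LYP/def2-SVP//B3LYP-D3(BJ)/def2-SVP in the gas phase, a reaction energy of 11.2 kcal/mol in electronic energy between the minima at the two ends of the path at M06-2X/def2-TZVP//B3LYP-D3(BJ)/def2-SVP in the gas phase and a reaction energy of 11.7 kcal/mol in electronic energy between the minima at the two ends of the path at ωB97M-V/def2-TZVP//B3LYP-D3(BJ)/def2-SVP in the gas phase.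

What remains are the shifts in the barrier. At B3LYP-D3(BJ)/def2-SVP, in electronic energy, the D3(BJ) dispersion term moves the barrier, counted from the minimum at the reactant end of the path, by 0.1 kcal/mol, which counts as about the same. Going from B3LYP-D3(BJ)/def2-SVP to M06-2X/def2-TZVP//B3LYP-D3(BJ)/def2-SVP, in electronic energy in the gas phase, raises the barrier, counted from the minimum at the reactant end of the path, by 1.6 kcal/mol. Going from B3LYP-D3(BJ)/def2-SVP to ωB97M-V/def2-TZVP//B3LYP-D3(BJ)/def2-SVP, in electronic energy in the gas phase, moves the barrier, counted from the minimum at the reactant end of the path, by 0.3 kcal/mol, which counts as about the same.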